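On the left of `Cl[C:5]#[N+:6][N-:2]c1ccccc1.COC(=O)OC[C:9]#[CH:1]>>COC(=O)OC[c:9]1[n:2](-c2ccccc2)[n:6][c:5](Cl)[cH:1]1`, a chlorine sits on C5 and a phenyl ring on N2, and these two atoms are the ends of a three-atom chain that runs from C5 through N6 to N2. C5 is joined to N6 by a triple bond, N6 carries a formal positive charge, and N2 carries a formal negative charge. The partner molecule is a small carbonate ester: one oxygen of the carbonate holds a methyl group, the other holds a methylene group, and that methylene stands on C9. C9 is triple-bonded to C1, and C1 bears a single hydrogen at the end of the chain. The two molecules meet end to end, each end of the three-atom chain finding one carbon of the triple bond. C5 bonds to C1, the carbon with the hydrogen, and N2 bonds to C9, the carbon with the methylene. C5-N6 drops to a double bond, and C1-C9 drops to a double bond. The product has a new ring of five atoms. In it, C5 bears the chlorine, N2 the phenyl ring, C9 the methylene with its carbonate, and C1 the hydrogen, and the formal charges on N6 and N2 are gone.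

We have computed 31 reactions of this reaction's class ourselves and counted them into a card (a summary in numbers, counted over reactions of one class); as drawn, each of them is a 1,3-dipolar cycloaddition of a nitrile imine to an alkyne; these reactions all pair a nitrile imine with a terminal alkyne; for each the path counted is the one that bonds the substituted carbon of the alkyne to the nitrogen end of the dipole; in all they have 17 to 23 non-hydrogen atoms. Energies are electronic energies at ωB97M-V/def2-TZVP//B3LYP-D3(BJ)/def2-SVP in the gas phase; a barrier counts from the separated molecules. The card's barriers have a median of 3.2 kcal/mol; eight of ten lie between 1.7 kcal/mol and 7.0 kcal/mol. Estimating each member by the median of all the others gives a mean absolute error of 2.1 kcal/mol, and 55% of the members come out within two kcal/mol. The estimate for this reaction is 3.5 kcal/mol: the median of the members beside it. For this reaction the calculation gives a barrier of 2.8 kcal/mol. Against the card's middle eight tenths this barrier lies inside the span. The estimate is 0.7 kcal/mol too high; this miss is smaller than the card's mean error, 2.1 kcal/mol. At the saddle point, in eight of ten of the card's reactions C5-C1 measures between 2.26 Å and 2.34 Å; the card's estimate is 2.30 Å, the calculated length 2.34 Å; in eight of ten of the card's reactions N2-C9 measures between 2.55 Å and 2.81 Å; the card's estimate is 2.68 Å, the calculated length 2.62 Å.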